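Read the drawing first: `C[C:2]1=[C:5](C(F)F)[CH2:7]O[CH2:8]1>>C[c:2]1[c:5](C(F)F)[cH:7]o[cH:8]1.[H][H]`. C7 and C8 are the two ring carbons bonded to the oxygen, and each carries a hydrogen that leaves, H7 on C7 and H8 on C8. Next to them stand C5, which bears the difluoromethyl group, and C2, which bears the methyl group, and these two share the ring's double bond. The step drawn here, read from left to right, is a loss of dihydrogen from a five-membered ring (a 1,4-elimination across the ring).

What has to change? H7-C7 breaks, C8-H8 breaks, and H7-H8 forms. In the drawn product C5-C2 drops to a single bond, while C7-C5 and C2-C8 gain double-bond character.

What should such a step cost? The forecaster pictured a tight cyclic transition state. It reasoned that two strong carbon-hydrogen bonds would be well stretched before the new hydrogen-hydrogen bond had much strength. The forecaster argued that the ring oxygen should help the forming ring less than a third carbon-carbon double bond would. The two substituents were expected to nearly cancel. The forecaster reasoned that losing two carbon-hydrogen bonds for one hydrogen-hydrogen bond should leave the step endothermic despite the gain from the forming furan ring.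

How high is the saddle point, then, and counted from what? What follows is electronic energy at ωB97M-V/def2-TZVP on geometries from B3LYP-D3(BJ)/def2-SVP in the gas phase wherever nothing else is named, with each barrier counted from the reactant at its lowest located minimum. The calculation finds a 55.5 kcal/mol barrier in electronic energy above the reactant at its lowest located minimum at ωB97M-V/def2-TZVP//B3LYP-D3(BJ)/def2-SVP in the gas phase. The blind forecast of 62.0 kcal/mol for the barrier in electronic energy above the reactant at its lowest located minimum at ωB97M-V/def2-TZVP//B3LYP-D3(BJ)/def2-SVP in the gas phase was 6.5 kcal/mol too high.

Does the kind of energy move that number? With zero-point energy the same saddle point stands at a 50.9 kcal/mol barrier in electronic energy with zero-point energy above the reactant at its lowest located minimum at ωB97M-V/def2-TZVP//B3LYP-D3(BJ)/def2-SVP in the gas phase. Enthalpy brings a 50.5 kcal/mol barrier in enthalpy above the reactant at its lowest located minimum at ωB97M-V/def2-TZVP//B3LYP-D3(BJ)/def2-SVP in the gas phase. Free energy brings a 50.8 kcal/mol barrier in free energy (harmonic, 1 atm) above the reactant at its lowest located minimum at ωB97M-V/def2-TZVP//B3LYP-D3(BJ)/def2-SVP in the gas phase. The low modes after Grimme bring a 51.1 kcal/mol barrier in free energy (low modes after Grimme, 1 atm) above the reactant at its lowest located minimum at ωB97M-V/def2-TZVP//B3LYP-D3(BJ)/def2-SVP in the gas phase. The standard state of a free energy for dissolved species is the fixed reference concentration at which each species is counted. The molar standard state brings a 50.8 kcal/mol barrier in free energy (harmonic, 1 M) above the reactant at its lowest located minimum at ωB97M-V/def2-TZVP//B3LYP-D3(BJ)/def2-SVP in the gas phase. With the low modes after Grimme it brings a 51.1 kcal/mol barrier in free energy (low modes after Grimme, 1 M) above the reactant at its lowest located minimum at ωB97M-V/def2-TZVP//B3LYP-D3(BJ)/def2-SVP in the gas phase.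

And with the geometries kept, what do other levels give? The barrier in electronic energy above the reactant at its lowest located minimum in the gas phase, always with the saddle point and the minima on both sides as optimised at B3LYP-D3(BJ)/def2-SVP, comes to 52.3 kcal/mol at B3LYP-D3(BJ)/def2-SVP, 57.2 kcal/mol at M06-2X/6-31G(d), 51.3 kcal/mol at PBE0-D3(BJ)/def2-SVP and 55.5 kcal/mol at ωB97M-V/def2-TZVP. Set against B3LYP-D3(BJ)/def2-SVP, M06-2X/6-31G(d)//B3LYP-D3(BJ)/def2-SVP raises the barrier, counted from the reactant at its lowest located minimum, by 4.9 kcal/mol, both in electronic energy in the gas phase. Set against B3LYP-D3(BJ)/def2-SVP, PBE0-D3(BJ)/def2-SVP//B3LYP-D3(BJ)/def2-SVP moves the barrier, counted from the reactant at its lowest located minimum, by 1.0 kcal/mol, which counts as about the same, both in electronic energy in the gas phase.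

Where does the step lead, and at what price? The path has a reaction energy in electronic energy between the minima at the two ends of the path at ωB97M-V/def2-TZVP//B3LYP-D3(BJ)/def2-SVP in the gas phase that comes to 14.9 kcal/mol. The geometry's own level has a reaction energy in electronic energy between the minima at the two ends of the path at B3LYP-D3(BJ)/def2-SVP in the gas phase that comes to 12.1 kcal/mol. The separated products have a reaction energy in electronic energy between the separate, relaxed molecules of the two sides at ωB97M-V/def2-TZVP//B3LYP-D3(BJ)/def2-SVP in the gas phase that comes to 15.1 kcal/mol. The blind forecast of 13.0 kcal/mol for the reaction energy in electronic energy between the separate, relaxed molecules of the two sides at ωB97M-V/def2-TZVP//B3LYP-D3(BJ)/def2-SVP in the gas phase was 2.1 kcal/mol too low.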